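Student: Which atoms react in this step, and which groups sit around them as drawn?

Tutor: Let us take the groups on the reacting atoms straight from the drawing: `CC(C)(C)[S@:3](=[O:7])[S:8][CH2:2]c1cccc(F)c1>>CC(C)(C)[S:3][OH:7].Fc1cccc([CH:2]=[S:8])c1`. As drawn, from left to right, this step is a syn elimination of a thiosulfinate over five centres, giving a thiocarbonyl compound and a sulfenic acid. In the reactant, S3 is a sulfur centre drawn with a defined configuration, and it carries three partners: a carbon bearing three methyl groups, the doubly bound O7, and S8. S8 is the second sulfur atom, and it links S3 to C2. C2 is a methylene carbon: it holds H2, a second hydrogen, and a benzene ring with a fluorine in the meta position relative to C2. Along the chain of bonds, O7 and H2 are separated by S3, S8 and C2. Now the changes, bond by bond. H2 passes from C2 to O7: C2-H2 breaks and H2-O7 forms. S3-S8 breaks in the same step, and the two sulfur atoms of the reactant end up in different products. C2-S8 rises to a double bond, and S3-O7 drops to a single bond. At the saddle point the reacting atoms form a ring of five atoms. The sulfenic acid holds S3, O7 and H2, along with the carbon bearing the three methyl groups. The thiocarbonyl compound holds C2, S8 and the fluorinated ring.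

The barriers told here are electronic energies, all at B3LYP-D3(BJ)/def2-SVP; the zero of every barrier is the reactant at its lowest located minimum; a solvent model enters by single points alone, on the geometries optimised in the gas phase. In the gas phase this step's barrier is 14.8 kcal/mol; in a conductor-like polarizable continuum model of acetonitrile it is 15.5 kcal/mol, and the shift is +0.7 kcal/mol. With 96 steps of this class counted, this change of medium moves the barrier by +0.9 kcal/mol in the median; +0.1 kcal/mol to +1.5 kcal/mol covers eight of ten steps; this step is one of the counted; it lies within that span. When a further step of the class is taken up, add 0.9 kcal/mol to its barrier in the gas phase to estimate the one in the conductor-like model of acetonitrile, plus or minus 0.8 kcal/mol, the farthest that the span runs from its median; the margin tells how well the one medium's barrier can stand in for the other's, nothing on the continuum model's accuracy; more than half of the median shift is margin here (0.8 kcal/mol of 0.9 kcal/mol): the direction carries to a further step, the size much less so. With this step's own numbers the rule reads 14.8 kcal/mol plus 0.9 kcal/mol, or 15.7 kcal/mol, beside 15.5 kcal/mol computed in the conductor-like model of acetonitrile, so that 0.2 kcal/mol lies between the two, inside the margin; without the 0.9 kcal/mol of the rule the gap is 0.7 kcal/mol. The def2-SVP basis is too small for the bonds of oxidised sulfur. B3LYP-D3(BJ)/def2-SVP puts this step's gas-phase barrier too low: on the same geometries ωB97M-V/def2-TZVP gives 24.3 kcal/mol.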